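Note to self on this one, starting at the ring. `FC(F)(F)[C:5]1=[CH:6][CH2:1][N:7]=[N:8][CH2:9]1` is a ring of six atoms: four carbons and two nitrogens. The two nitrogens, N7 and N8, are joined by a double bond, and each has a methylene carbon as its other ring neighbour: C1 on N7 and C9 on N8. The remaining two ring atoms, C5 and C6, carry the ring's carbon-carbon double bond. C5 bears the trifluoromethyl group and C6 a single hydrogen. So the group stands on the carbon next to C9, while C1 has the hydrogen-bearing C6 beside it, and the two methylene ends have different neighbours.

Now the whole change: `FC(F)(F)[C:5]1=[CH:6][CH2:1][N:7]=[N:8][CH2:9]1>>FC(F)(F)[C:5]([CH:6]=[CH2:1])=[CH2:9].[N:7]#[N:8]`. One molecule goes to two, the diene `[CH2:1]=[CH:6][C:5](=[CH2:9])C(F)(F)F` and dinitrogen `[N:7]#[N:8]`. Reading the labels across, C1-N7 breaks and C9-N8 breaks, and that takes both nitrogens out of the ring as one molecule. C1-C6 rises to a double bond. C5-C9 rises to a double bond. C5-C6 drops to a single bond. N7-N8, drawn double on the left, is a triple bond on the right. No hydrogen moves: C1 and C9 each keep two, and C6 keeps its one. The trifluoromethyl group stays on C5, which is now an inner carbon of the open chain C1, C6, C5, C9, with C1 and C9 as its methylene ends. The ring is gone on the right. What remains is how high the saddle point between these two ends stands.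

Each number in a solvent rests on single points at the gas-phase geometries, in electronic energy at B3LYP-D3(BJ)/def2-SVP, and is set against the gas phase; the barrier is counted from the minimum at the reactant end of the path; up to 0.5 kcal/mol counts as about the same. The calculation gives this step a barrier of 9.8 kcal/mol in the gas phase. The conductor-like model raises the barrier by 2.0 kcal/mol in acetonitrile and raises it by 1.1 kcal/mol in toluene. SMD raises the barrier by 2.8 kcal/mol in acetonitrile and raises it by 1.7 kcal/mol in toluene. For acetonitrile SMD leaves the barrier 0.8 kcal/mol above the conductor-like model's, the larger of the two gaps between the models. By charge is meant the IAO charge. The labelled atoms are, as drawn, the six ring atoms C1, C5, C6, C9, N7 and N8: C1-N7 and C9-N8 break, C1-C6 and C5-C9 rise to double bonds, C5-C6 drops to a single bond, and N7-N8 goes from double to triple. Signs aside, the labelled atoms bear about as much charge at the transition state as at the reactant end of the path: within 0.10 e. Of every 100 of the 8,461 steps computed alike whose labelled atoms bear about as much charge, signs aside, at the transition state, within 0.10 e, acetonitrile in the conductor-like model lowers the barrier in 54, leaves it about the same in 33 and raises it in 13: this step is one of the 13 with the higher barrier; in SMD acetonitrile raises this step's barrier.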